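Exam question: starting from the drawn structures, trace this reaction along its path, and state where its transition state lies, how high its barrier is and what energy the whole path carries.

The reactant end of the path holds two separate molecules, and the reaction as drawn is `Fc1ccccc1[C:9]#[N+:2][S-:8].C[C:6]#[C:4]C=O>>C[c:6]1[s:8][n:2][c:9](-c2ccccc2F)[c:4]1C=O`.

The step drawn here, read from left to right, is a 1,3-dipolar cycloaddition of a nitrile sulfide to an alkyne.

Start with the nitrile sulfide `Fc1ccccc1[C:9]#[N+:2][S-:8]`. Its C9 carries a fluorophenyl ring and is triply bonded to N2; N2 bears a formal positive charge and is singly bonded to S8, which bears a formal negative charge. The alkyne `C[C:6]#[C:4]C=O` has C6 and C4 joined by a triple bond, with a methyl group on C6 and an aldehyde group on C4. In the drawn product `C[c:6]1[s:8][n:2][c:9](-c2ccccc2F)[c:4]1C=O` the atoms S8, N2, C9, C4 and C6 make up a five-membered ring, which carries the fluorophenyl ring on C9, the aldehyde group on C4 and the methyl group on C6. Two bonds form: C9-C4 joins the substituted carbon of the nitrile sulfide to the aldehyde-bearing carbon of the alkyne, and S8-C6 joins the sulfur to the methyl-bearing carbon. C9-N2 and C4-C6, both triple as drawn on the left, are ring bonds on the right.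

What is left open is a matter for the calculation. The level is B3LYP-D3(BJ)/def2-SVP in the gas phase and the energies are given in electronic energy, unless something else is named; a barrier is counted from the complex of the two partners. Bond orders are Wiberg bond orders in the IAO basis and charges are IAO charges.

Where does the transition state lie? The transition state lies at 32% of the stretch of the path in which the bonds change, and judged by how far the bond changes have come, the transition state is early. How high is it? The climb to it is a 15.2 kcal/mol barrier in electronic energy above the complex of the two partners at B3LYP-D3(BJ)/def2-SVP in the gas phase. Beside it stands a 15.3 kcal/mol barrier in electronic energy above the complex of the two partners at ωB97M-V/def2-TZVP//B3LYP-D3(BJ)/def2-SVP in the gas phase. How many stages does the path have? The path has a single stage.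

The atoms to watch next are C9 and C4, and with them S8 and C6. At 50% of the stretch of the path in which the bonds change the electronic energy at B3LYP-D3(BJ)/def2-SVP in the gas phase is 9.5 kcal/mol above the complex of the two partners, with C9-C4 at 2.17 Å (bond order 0.45), S8-C6 at 2.29 Å (0.58). Where on the stretch does each of the two new bonds pass the middle of its change? C9-C4 reaches half of its change at 58% of the stretch of the path in which the bonds change, and S8-C6 reaches half of its change at 53% of that stretch.

Then look again at C9-C4 and S8-C6. At 97% of the stretch of the path in which the bonds change the electronic energy at B3LYP-D3(BJ)/def2-SVP in the gas phase is 48.8 kcal/mol below the complex of the two partners, with C9-C4 at 1.51 Å (bond order 1.14), S8-C6 at 1.83 Å (1.12). At 97% of that stretch the path is not yet at its end: the energy there lies 16.9 kcal/mol above the minimum at the product end of the path. The calculation finds a reaction energy in electronic energy between the minima at the two ends of the path at B3LYP-D3(BJ)/def2-SVP in the gas phase that comes to -65.7 kcal/mol. With the geometries unchanged, a better level, ωB97M-V/def2-TZVP, gives this step a reaction energy of -76.4 kcal/mol.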